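`COC(=O)c1ccccc1-[c:4]1[n:1][n:2][n:5](C)[n:8]1>>COC(=O)c1ccccc1[C:4]#[N+:8][N-:5]C.[N:1]#[N:2]`

`C[n:5]1[n:2][n:1][c:4](-c2ccccc2-c2ccccc2)[n:8]1>>C[N-:5][N+:8]#[C:4]c1ccccc1-c1ccccc1.[N:2]#[N:1]`

The two reactions shown share their class: either one, taken from left to right as drawn, is a loss of dinitrogen from a 2-substituted tetrazole to a nitrile imine.

The methoxycarbonyl member and the phenyl member share one core: the left-hand side of each is a single neutral molecule built on a five-membered tetrazole ring, which runs from C4 through N1, N2, N5 and N8 back to C4, with a methyl group on N5 and a benzene ring on C4. The right-hand side of each holds two molecules. One is dinitrogen, made of N1 and N2. The other is a nitrile imine, an open chain in which the benzene ring stands on C4, C4 is bonded to N8, N8 to N5, and N5 carries the methyl group. Two bonds of the tetrazole ring are gone on the right-hand side: C4-N1 and N5-N2. There, C4-N8 is drawn as a triple bond, and so is N2-N1. N8 bears a formal positive charge and N5 a formal negative charge, and the left-hand side has neither. The one changed group stands on the benzene ring: a methoxycarbonyl group in the methoxycarbonyl member, a phenyl group in the phenyl member. On each side of both reactions it sits on the ring carbon adjacent to the carbon bonded to C4. It is thus further off, with two carbon atoms between it and C4, and it lies on no atom whose bonds change.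

The reaction energies compared are electronic ones, for the gas phase; the same structures, those optimised at B3LYP-D3(BJ)/def2-SVP, are used at both levels; for both members the reaction energy is taken between the separate, relaxed molecules of the two sides, right-hand side less left-hand side; two reaction energies within 1.0 kcal/mol of each other are too close to call; otherwise the more negative one is named as the lower. At B3LYP-D3(BJ)/def2-SVP, 21.5 kcal/mol is computed as the reaction energy of the methoxycarbonyl member, 23.1 kcal/mol as that of the phenyl member; the methoxycarbonyl member's reaction energy is the lower of the two, by 1.6 kcal/mol. At ωB97M-V/def2-TZVP the methoxycarbonyl member shows a reaction energy of 24.7 kcal/mol, the phenyl member one of 24.5 kcal/mol: too close to call, the difference being 0.2 kcal/mol. Subtracting the methoxycarbonyl member's reaction energy from the phenyl member's gives the energy of a formal exchange: the phenyl member's reaction forwards, the methoxycarbonyl member's backwards. On going from B3LYP-D3(BJ)/def2-SVP to ωB97M-V/def2-TZVP the reaction energy of the methoxycarbonyl member shifts by +3.2 kcal/mol, the one of the phenyl member by +1.4 kcal/mol; the difference was +1.6 kcal/mol and becomes -0.2 kcal/mol: a change of 1.8 kcal/mol. For this class the count runs over 46 pairs, which draw on 46 reactions: by size, reaction energies shift by 0.7 kcal/mol in the median and differences change by 0.6 kcal/mol; eight in ten differences change by no more than 1.1 kcal/mol; a lower member is named at B3LYP-D3(BJ)/def2-SVP in 29 pairs; at ωB97M-V/def2-TZVP that member stays lower in 23, gives way in none, and the call is too close in 6; that count includes this pair. In the case of one more pair from this class, take the difference at ωB97M-V/def2-TZVP to be its value at B3LYP-D3(BJ)/def2-SVP: within 1.1 kcal/mol of that value eight times out of ten; the ranking is kept in 23 of 29 ranked pairs; for a single reaction energy the median shift is 0.7 kcal/mol, above the difference's 0.6 kcal/mol yet under two times that; what is measured is the change of level, not the error of either level. The rule, applied to this pair, misses by 1.8 kcal/mol, outside the 1.1 kcal/mol allowed; the ranking that can be given at B3LYP-D3(BJ)/def2-SVP, with the methoxycarbonyl member lower, is too close to call at ωB97M-V/def2-TZVP.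

How often such an estimate holds was counted on some computed cases of the class; for further cases it may hold less often.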